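In the reactant `c1cc(Nc2nc3c(nc2)cccc3)ccc1C(=O)N(c1c(=O)n(CC(N[C@H]2CC(O[C@@H]2O)=O)=O)c(n(C(C)C)[c:4]1)=O)C[CH:8]=[CH2:2]`, C4 is a ring carbon that carries the unpaired electron. It is flanked by the ring nitrogen bearing the isopropyl group and by the ring carbon bearing a tertiary amide nitrogen. That amide nitrogen carries the allyl group, in which a methylene links it to C8, and C8 is double-bonded to the terminal carbon C2. The product as drawn is `C1(C[C@H](NC(Cn2c(n([c:4]3[CH2:2][CH:8]CN(C(=O)c4ccc(cc4)Nc4nc5c(cccc5)nc4)c3c2=O)C(C)C)=O)=O)[C@@H](O)O1)=O`. In kind, the step is an attack of an aryl radical on an allyl group that closes a six-membered ring. The bond C2-C4 forms, C2-C8 falls to a single bond, and the unpaired electron stands on C8 in the product.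

The forecaster reasoned that a localized radical in the ring plane would be very reactive and that the transition state should be early. It argued that the real cost would lie in geometry, with the new ring needing the alkene end brought toward the radical orbital. The forecaster reasoned that partial double-bond character at the amide nitrogen would stiffen the tether and raise the barrier. Freezing the allyl rotors was expected to add a further cost in free energy. The forecaster expected a long forming bond at such an early transition state, with the tether pulling it slightly tighter.

The double bond of the allyl group appears as C2-C8 at 1.33 Å at the start of the path. The forming bond appears as C2-C4 at 2.35 Å in the transition state, next to C2-C8 at 1.35 Å at the saddle. The forecast of 2.30 Å for C2-C4 lay 0.05 Å too short. The product geometry carries a C2-C4 distance of 1.51 Å at the path's end and C2-C8 at 1.49 Å at the product end.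

Turning to the energy of the step, gas-phase free energy (298 K and 1 atm, low modes treated after Grimme) is meant, measured from the starting minimum. A neural network potential named OrbMol v2 yielded both energies and geometries. The closure of the ring has a barrier that comes to 4.4 kcal/mol. The blind guess of 9.0 kcal/mol for the barrier proved 4.6 kcal/mol too high. For the step as a whole, the computation returns a -31.5 kcal/mol reaction energy between the two end minima. The path was followed from a single starting conformer. The potential approximates ωB97M-V in def2-TZVPD.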